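When someone asks for the barrier of this step, which number am I supposed to give?

Start from the drawing: `COC(=O)C[C:6]#[N+:5][S-:9].c1cc([C:8]#[CH:2])co1>>COC(=O)C[c:6]1[n:5][s:9][cH:2][c:8]1-c1ccoc1`. C6 carries a methylene group, and that methylene carries the methyl ester. C6 is triply bonded to N5, which bears the formal positive charge, and S9 on N5 bears the formal negative charge. On the other partner, C8 carries the furan ring, and C2, at the far end of the triple bond, carries a hydrogen. Two bonds form, C6-C8 and S9-C2. The product as drawn holds a new five-membered ring, with the ester arm and the furan ring on neighbouring atoms.

As drawn, from left to right, this step is a 1,3-dipolar cycloaddition of a nitrile sulfide to an alkyne.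

How high is the saddle point between these two ends? How many numbers can that one saddle point carry, and what separates them?

Unless something else is named, an energy here is an electronic energy at ωB97M-V/def2-TZVP on geometries from B3LYP-D3(BJ)/def2-SVP in the gas phase, and a barrier is counted from the separated molecules. On that footing the step has a barrier of 9.0 kcal/mol in electronic energy above the separated molecules at ωB97M-V/def2-TZVP//B3LYP-D3(BJ)/def2-SVP in the gas phase.

Now go from one kind of energy to the next. The first stop shows a barrier of 9.8 kcal/mol in electronic energy with zero-point energy above the separated molecules at ωB97M-V/def2-TZVP//B3LYP-D3(BJ)/def2-SVP in the gas phase. Next comes a barrier of 9.4 kcal/mol in enthalpy above the separated molecules at ωB97M-V/def2-TZVP//B3LYP-D3(BJ)/def2-SVP in the gas phase. The enthalpy of activation is the difference in enthalpy between the saddle point and the starting molecules, with the thermal energy of motion and the pressure-volume term included. Then the calculation places the step at a barrier of 23.8 kcal/mol in free energy (harmonic, 1 atm) above the separated molecules at ωB97M-V/def2-TZVP//B3LYP-D3(BJ)/def2-SVP in the gas phase. A different treatment of the low modes brings a barrier of 24.2 kcal/mol in free energy (low modes after Grimme, 1 atm) above the separated molecules at ωB97M-V/def2-TZVP//B3LYP-D3(BJ)/def2-SVP in the gas phase. The standard state is the last choice here, and it brings a barrier of 22.0 kcal/mol in free energy (harmonic, 1 M) above the separated molecules at ωB97M-V/def2-TZVP//B3LYP-D3(BJ)/def2-SVP in the gas phase and a barrier of 22.3 kcal/mol in free energy (low modes after Grimme, 1 M) above the separated molecules at ωB97M-V/def2-TZVP//B3LYP-D3(BJ)/def2-SVP in the gas phase.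

What does the method contribute? On the geometries optimised at B3LYP-D3(BJ)/def2-SVP, the saddle point's and those of the minima on both sides, the barrier in electronic energy above the separated molecules in the gas phase comes to 4.6 kcal/mol at B3LYP-D3(BJ)/def2-SVP, 7.9 kcal/mol at B3LYP-D3(BJ)/def2-TZVP, 4.3 kcal/mol at PBE0-D3(BJ)/def2-SVP and 9.0 kcal/mol at ωB97M-V/def2-TZVP. Two of those values can be read directly against the level of the geometries. In the first case, set against B3LYP-D3(BJ)/def2-SVP, B3LYP-D3(BJ)/def2-TZVP//B3LYP-D3(BJ)/def2-SVP raises the barrier, counted from the separated molecules, by 3.3 kcal/mol, both in electronic energy in the gas phase. In the second case, set against B3LYP-D3(BJ)/def2-SVP, PBE0-D3(BJ)/def2-SVP//B3LYP-D3(BJ)/def2-SVP moves the barrier, counted from the separated molecules, by 0.3 kcal/mol, which counts as about the same, both in electronic energy in the gas phase.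

The medium is the last setting to vary. For one solvent, going from the gas phase to a conductor-like polarizable continuum model of acetonitrile at B3LYP-D3(BJ)/def2-SVP, in electronic energy, raises the barrier, counted from the separated molecules, by 3.4 kcal/mol, and going from the gas phase to the SMD (solvation model based on density) continuum model of acetonitrile at B3LYP-D3(BJ)/def2-SVP, in electronic energy, raises the barrier, counted from the separated molecules, by 3.7 kcal/mol. For the other, going from the gas phase to a conductor-like polarizable continuum model of toluene at B3LYP-D3(BJ)/def2-SVP, in electronic energy, raises the barrier, counted from the separated molecules, by 1.8 kcal/mol, and going from the gas phase to the SMD (solvation model based on density) continuum model of toluene at B3LYP-D3(BJ)/def2-SVP, in electronic energy, raises the barrier, counted from the separated molecules, by 2.8 kcal/mol.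

Where does the step lead? The step has a reaction energy of -81.5 kcal/mol in electronic energy between the minima at the two ends of the path at ωB97M-V/def2-TZVP//B3LYP-D3(BJ)/def2-SVP in the gas phase. The geometry's own method gives a reaction energy of -73.7 kcal/mol in electronic energy between the minima at the two ends of the path at B3LYP-D3(BJ)/def2-SVP in the gas phase.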